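Which groups sit on the reacting atoms of `FC(F)[C:5]#[N+:9][S-:4].C1CC[C:7](=[O:1])C1>>FC(F)[C:5]1=[N:9][S:4][O:1][C:7]12CCCC2`? C5 carries a difluoromethyl group, and C7 is the carbonyl carbon of a five-membered carbon ring, with a methylene group on each side.

The step drawn here, read from left to right, is a 1,3-dipolar cycloaddition of a nitrile sulfide to a carbonyl group. This way round is one of two ways in which these two partners could add; calculation alone does not settle which way such partners take in an experiment.

What are the two molecules on the left? `FC(F)[C:5]#[N+:9][S-:4]` is the nitrile sulfide: C5 is triple-bonded to N9, which bears a formal positive charge, and S4 is the terminal atom, bonded to N9 and bearing a formal negative charge. `[O:1]=[C:7]1CCCC1` is cyclopentanone, with O1 double-bonded to C7.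

What stands on the right? `FC(F)[C:5]1=[N:9][S:4][O:1][C:7]12CCCC2` is a single neutral molecule, a spiro compound in which C7 belongs to two five-membered rings: the carbon ring of the ketone and a new ring of C5, N9, S4, O1 and C7.

Which bonds are new, and which are gone? Two bonds form. C5-C7 joins the nitrile carbon to the carbonyl carbon, and S4-O1 joins the sulfur end to the carbonyl oxygen. Neither partner loses a bond outright. C7-O1 drops to a single bond. C5-N9 is drawn triple on the left and double on the right.

The two levels differ in how the energy is computed, not in the structures: the geometries are those of B3LYP-D3(BJ)/def2-SVP; each reaction energy is taken between the separate, relaxed molecules of the two sides; electronic energies in the gas phase are used throughout. The reaction energy of this step is -12.5 kcal/mol at B3LYP/def2-SVP, -20.9 kcal/mol at B3LYP-D3(BJ)/def2-SVP: a shift of -8.4 kcal/mol. Over 63 counted steps of this class, the shift has its median at -7.3 kcal/mol; -9.4 kcal/mol to -5.6 kcal/mol holds eight of ten; not among those counted, this step lies inside that span. On a further step of the class, take 7.3 kcal/mol off its reaction energy at B3LYP/def2-SVP to estimate the one at B3LYP-D3(BJ)/def2-SVP, give or take 2.1 kcal/mol, as far as that span reaches from the median; the margin tells how well the one level can stand in for the other in this class, not how accurate either is. For this step the rule yields -12.5 kcal/mol less 7.3 kcal/mol, that is -19.8 kcal/mol, against -20.9 kcal/mol at B3LYP-D3(BJ)/def2-SVP; the difference, 1.1 kcal/mol, is inside the margin. On the same geometries the more reliable ωB97M-V/def2-TZVP gives this step a reaction energy of -31.4 kcal/mol.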